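Bonds to make and break, by atom label, read off this reaction: `C[N:5]1N[CH:2](C)[O:1][CH2:3]1>>C[N:5]1N[CH:2]1C.[O:1]=[CH2:3]`.

The steps classed with this one are steps that start from one molecule, taken from two public data sets and computed anew; they share one pattern of bonds with it: a carbon-nitrogen bond forms, a carbon-nitrogen bond breaks, a carbon-oxygen bond breaks and a carbon-oxygen single bond becomes a double bond. Membership goes by the changing bonds and by which of them share an atom, not by what else the molecule bears; the largest member has 10 non-hydrogen atoms.

Here C2-N5 is the one bond to make, C2-O1 and C3-N5 are the two to break, and C3-O1 rises to a double bond. The reactant, `C[CH:2]1N[N:5](C)[CH2:3][O:1]1`, is an oxadiazolidine, a five-membered ring running from N5 to an unlabelled nitrogen bearing one hydrogen, on to C2, O1 and C3, and back to N5. Looking at the reacting atoms one by one: N5 carries a methyl group and is bonded to the unlabelled nitrogen and C3. C2 carries a methyl group and one hydrogen, and is bonded to the unlabelled nitrogen and O1. C3 is a methylene carbon between O1 and N5. O1 has just its two ring bonds. C2 and N5 share the unlabelled nitrogen as a neighbour. One molecule goes in and two come out. The new ring is the three-membered ring of the diaziridine `C[CH:2]1N[N:5]1C`, closed by C2-N5: C2 bears N5 where it bore O1, and N5 bears C2 where it bore C3. The other product is formaldehyde, `[CH2:3]=[O:1]`, with O1 as a terminal oxygen double-bonded to C3.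

Both barriers are electronic energies in the gas phase, counted from the minimum at the reactant end of the path, on geometries from B3LYP-D3(BJ)/def2-SVP. At B3LYP/def2-SVP this step's barrier is 82.4 kcal/mol, at B3LYP-D3(BJ)/def2-SVP 82.6 kcal/mol: a move by +0.2 kcal/mol. Its class, 128 steps computed alike, has a median of -0.9 kcal/mol for that change, with eight of ten from -2.0 kcal/mol to -0.4 kcal/mol: this step lies over the upper end of that span. The class moves by -0.9 kcal/mol in the median, by less than its allowance; on a single step the median may help or not; what carries over to a next step computed alike is the barrier at B3LYP/def2-SVP plus the class's median, with an allowance of 1.1 kcal/mol, as an estimate of the barrier at B3LYP-D3(BJ)/def2-SVP: of the steps counted, eight of ten or more bear that out. If nothing is added, this step's barrier at B3LYP/def2-SVP is 0.2 kcal/mol off the one at B3LYP-D3(BJ)/def2-SVP; once the median is added the distance is 1.1 kcal/mol (the sum: 81.5 kcal/mol): within the allowance; here the barrier at B3LYP/def2-SVP taken as it is lies nearer than the sum; the allowance is the greater distance from the median to an end of the span, so a step past the end nearer the median may still lie within it. This step is itself among the 128 steps counted.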